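`CCS/[CH:4]=[CH:3]/[CH:9]=[CH2:5].FC(F)[CH:6]=[O:7]`

Group check first. C4 carries the ethylthio group through its sulfur and opens the chain C4, C3, C9, C5, which stops at C5 as a bare methylene end. In the other molecule C6 is the aldehyde carbon, double-bonded to O7, and it bears the difluoromethyl group. Drawn out, the step is `CCS/[CH:4]=[CH:3]/[CH:9]=[CH2:5].FC(F)[CH:6]=[O:7]>>CCS[C@H:4]1[CH:3]=[CH:9][CH2:5][C@@H:6](C(F)F)[O:7]1`. The step drawn here, read from left to right, is a hetero-Diels-Alder reaction of a diene with a heterodienophile. C5-C6 forms and C4-O7 forms, which closes a six-membered ring holding O7. C6-O7 drops to a single bond. C5-C9 and C3-C4 each drop to a single bond, and C3-C9 rises to a double bond.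

How high should the climb be? From the structures one would expect the ethylthio group to raise the diene's highest occupied orbital. The difluoromethyl group should lower the carbonyl's empty orbital and make C6 very electrophilic. The forecaster reasoned that such a push-pull pairing would have a lower intrinsic barrier than all-carbon cases. The forecaster reasoned that one carbon-carbon pi bond and one carbon-oxygen pi bond would be traded for two sigma bonds. It thought the strong carbonyl pi bond would leave the step less exothermic than an all-carbon case. The carbon bearing sulfur and oxygen should be moderately stabilized, while the lost conjugation between sulfur and diene should cost a little.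

Now the calculation. Energies are given in electronic energy at ωB97M-V/def2-TZVP//B3LYP-D3(BJ)/def2-SVP in the gas phase and a barrier is counted from the separated molecules, unless something else is named. On that convention the step has a 13.3 kcal/mol barrier above the separated molecules, in electronic energy at ωB97M-V/def2-TZVP//B3LYP-D3(BJ)/def2-SVP in the gas phase. The blind forecast of 12.0 kcal/mol for the barrier in electronic energy above the separated molecules at ωB97M-V/def2-TZVP//B3LYP-D3(BJ)/def2-SVP in the gas phase proved 1.3 kcal/mol too low, which counts as a hit.

That is one saddle point, and it can be quoted in several kinds of energy. Zero-point energy is the first correction, giving a 15.6 kcal/mol barrier above the separated molecules, in electronic energy with zero-point energy at ωB97M-V/def2-TZVP//B3LYP-D3(BJ)/def2-SVP in the gas phase. Enthalpy comes next, with a 14.5 kcal/mol barrier above the separated molecules, in enthalpy at ωB97M-V/def2-TZVP//B3LYP-D3(BJ)/def2-SVP in the gas phase. Then comes free energy in its harmonic form, with a 29.6 kcal/mol barrier above the separated molecules, in free energy (harmonic, 1 atm) at ωB97M-V/def2-TZVP//B3LYP-D3(BJ)/def2-SVP in the gas phase. The treatment of low modes after Grimme places each vibration's entropy between that of a harmonic oscillator and that of a free rotor, the softer the vibration the closer to the rotor, while zero-point energy and enthalpy stay harmonic. That treatment gives a 30.1 kcal/mol barrier above the separated molecules, in free energy (low modes after Grimme, 1 atm) at ωB97M-V/def2-TZVP//B3LYP-D3(BJ)/def2-SVP in the gas phase. The standard state is the remaining thing to vary: the harmonic treatment then shows a 27.7 kcal/mol barrier above the separated molecules, in free energy (harmonic, 1 M) at ωB97M-V/def2-TZVP//B3LYP-D3(BJ)/def2-SVP in the gas phase, and the Grimme treatment shows a 28.2 kcal/mol barrier above the separated molecules, in free energy (low modes after Grimme, 1 M) at ωB97M-V/def2-TZVP//B3LYP-D3(BJ)/def2-SVP in the gas phase.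

Next, the starting point. So far the count began at the separated molecules. The two partners can also sit together as a complex at the reactant end of the path, and that minimum is a zero of its own. Counted from there, the step has a 16.6 kcal/mol barrier above the complex of the two partners, in electronic energy at ωB97M-V/def2-TZVP//B3LYP-D3(BJ)/def2-SVP in the gas phase. The same zero in free energy with Grimme's low modes gives a 20.2 kcal/mol barrier above the complex of the two partners, in free energy (low modes after Grimme, 1 M) at ωB97M-V/def2-TZVP//B3LYP-D3(BJ)/def2-SVP in the gas phase. How far apart do the two zeros lie? Counted from the complex of the two partners the barrier in electronic energy at B3LYP-D3(BJ)/def2-SVP in the gas phase is 6.4 kcal/mol higher than counted from the separated molecules. Keep basis-set superposition in mind: with a double-zeta basis, partners that sit close use each other's basis functions, so the complex and the saddle point both come out a few kcal/mol too low relative to the separated molecules.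

Now where the step leads. The two sides differ by a reaction energy of -33.8 kcal/mol between the separate, relaxed molecules of the two sides, in electronic energy at ωB97M-V/def2-TZVP//B3LYP-D3(BJ)/def2-SVP in the gas phase. The blind forecast of -20.0 kcal/mol for the reaction energy in electronic energy between the separate, relaxed molecules of the two sides at ωB97M-V/def2-TZVP//B3LYP-D3(BJ)/def2-SVP in the gas phase proved 13.8 kcal/mol too high. The path has a reaction energy of -30.1 kcal/mol between the minima at the two ends of the path, in electronic energy at ωB97M-V/def2-TZVP//B3LYP-D3(BJ)/def2-SVP in the gas phase. The step also shows a reaction energy of -28.5 kcal/mol between the minima at the two ends of the path, in electronic energy at B3LYP-D3(BJ)/def2-SVP in the gas phase.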